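A: The bonds to make and break stand in this drawing: `O=C(Nc1nccs1)c1c(C(F)(F)F)nc2c([S@@+:3](C(F)(F)F)[O-:9])cccc2c1[O-].C[CH2:2][Br:6]>>C[CH2:2][O:9][S@@+:3](c1cccc2c([O-])c(C(=O)Nc3nccs3)c(C(F)(F)F)nc12)C(F)(F)F.[Br-:6]`. O9-C2 forms and C2-Br6 breaks. In the substrate O9 carries a negative formal charge and is bonded to S3, which carries a positive one. In the bromoethane C2 is the methylene carbon bonded to Br6. In the product O9 stands between C2 and S3, and Br6 is a bromide anion.

In kind, the step is a halide displacement at carbon by an anion.

B: How high is the saddle point between those two sides? Is there one number for it, or several?

A: Several, all for the same saddle point. Take the bare one. For the numbers, counting starts at the separated molecules, in gas-phase electronic energy, unless said otherwise.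

Energies and geometries were computed with the neural network potential OrbMol v2.

This step carries a barrier that comes to 30.1 kcal/mol in electronic energy above the isolated molecules. One initial conformer stands behind the barrier.

B: What does free energy make of it?

A: The free energy here treats low modes after Grimme: each vibration's entropy lies between that of a harmonic oscillator and that of a free rotor, the softer the vibration the closer to the rotor, while zero-point energy and enthalpy stay harmonic. With that treatment the same saddle point has a barrier that comes to 42.6 kcal/mol in free energy (1 atm, 298 K, low modes after Grimme) above the isolated molecules. In free energy, the barrier from the separated molecules is 12.5 kcal/mol higher than in electronic energy.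

B: And from where is the count taken, with two partners?

A: The two partners also form a pair on the reactant side, a minimum of its own, and a barrier can stand on that. For that pair the calculation returns a barrier that comes to 37.5 kcal/mol in electronic energy above the partners' complex. Counting from the two partners' complex instead of the separate molecules puts 7.4 kcal/mol on the electronic barrier.

B: And the free energy of that pair?

A: There the step shows a barrier that comes to 37.1 kcal/mol in free energy above the complex of both partners. The potential was fitted to ωB97M-V with def2-TZVPD.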